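Notes to self, starting from the drawings. The diene `Cl[C:5]1=[CH:4][CH:9]=[CH:2]CC1` is a six-membered ring with a chlorine on C5, and its four reacting carbons run C5, C4, C9, C2. The partner `[CH2:8]=[CH:1]C=O` carries an aldehyde group on C1, while C8 is a bare methylene end. The product is `O=C[C@@H:1]1[CH2:8][C@@:5]2(Cl)[CH:4]=[CH:9][C@@H:2]1CC2`. C5-C8 forms and C2-C1 forms, so the chlorine ends up on a bridgehead carbon. C5-C4 drops to a single bond, C9-C2 drops to a single bond, C8-C1 drops to a single bond, and C4-C9 rises to a double bond. At the saddle point the reacting atoms make a ring of six atoms, in the exo shape, with the aldehyde's carbonyl group s-cis to the C8-C1 double bond.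

The forecaster reasoned that the ring already fixes the diene ends in the arrangement needed, and that the aldehyde group should ease the climb. It thought that the chlorine would matter little either way. The forecaster judged that this orientation of the two substituents, the exo shape and the s-cis enal would each push the climb up somewhat. For the energy of reaction, it reasoned that two sigma bonds bought with two pi bonds should pay well, and that the bicyclic cage would take a part of that back.

Convention for what comes next: the level is ωB97M-V/def2-TZVP//B3LYP-D3(BJ)/def2-SVP in the gas phase and the energies are given in electronic energy, unless something else is named; a barrier is counted from the separated molecules. For the saddle point the calculation gives a barrier of 19.1 kcal/mol in electronic energy above the separated molecules at ωB97M-V/def2-TZVP//B3LYP-D3(BJ)/def2-SVP in the gas phase. On the height of the climb: the blind forecast of 17.0 kcal/mol for the barrier in electronic energy above the separated molecules at ωB97M-V/def2-TZVP//B3LYP-D3(BJ)/def2-SVP in the gas phase came out 2.1 kcal/mol too low. Across the whole step there is a reaction energy of -37.9 kcal/mol in electronic energy between the separate, relaxed molecules of the two sides at ωB97M-V/def2-TZVP//B3LYP-D3(BJ)/def2-SVP in the gas phase. The blind forecast of -33.0 kcal/mol for the reaction energy in electronic energy between the separate, relaxed molecules of the two sides at ωB97M-V/def2-TZVP//B3LYP-D3(BJ)/def2-SVP in the gas phase came out 4.9 kcal/mol too high.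

Now the kinds of energy, one after another. With zero-point energy, going from electronic energy to electronic energy with zero-point energy at B3LYP-D3(BJ)/def2-SVP in the gas phase raises the barrier, counted from the separated molecules, by 2.0 kcal/mol. For the enthalpy, going from electronic energy to enthalpy at B3LYP-D3(BJ)/def2-SVP in the gas phase raises the barrier, counted from the separated molecules, by 1.1 kcal/mol. The harmonic free energy comes out as a barrier of 34.2 kcal/mol in free energy (harmonic, 1 atm) above the separated molecules at ωB97M-V/def2-TZVP//B3LYP-D3(BJ)/def2-SVP in the gas phase. The treatment after Grimme lets each vibration's entropy lie between that of a harmonic oscillator and that of a free rotor, closer to the rotor the softer the vibration, while zero-point energy and enthalpy stay harmonic. With it the same saddle point has a barrier of 34.6 kcal/mol in free energy (low modes after Grimme, 1 atm) above the separated molecules at ωB97M-V/def2-TZVP//B3LYP-D3(BJ)/def2-SVP in the gas phase. At the other standard state it has a barrier of 32.7 kcal/mol in free energy (low modes after Grimme, 1 M) above the separated molecules at ωB97M-V/def2-TZVP//B3LYP-D3(BJ)/def2-SVP in the gas phase.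

Then the starting point of the count. From the complex, the same saddle point shows a barrier of 21.8 kcal/mol in electronic energy above the complex of the two partners at ωB97M-V/def2-TZVP//B3LYP-D3(BJ)/def2-SVP in the gas phase.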